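`Br[C:2]([CH:5]=[C:10]=[O:7])=[O:8].CO[C:9]#[CH:1]`

Begin with the groups around the reacting atoms. In the ketene, C2 carries a bromine and the carbonyl oxygen O8, and C5, which bears one hydrogen, links C2 to the ketene carbon C10, which holds O7. In the alkyne, C9 carries the methoxy group and C1 carries a hydrogen. The reaction as drawn is `Br[C:2]([CH:5]=[C:10]=[O:7])=[O:8].CO[C:9]#[CH:1]>>CO[c:9]1[o:8][c:2](Br)[cH:5][c:10](=[O:7])[cH:1]1`. As drawn, from left to right, this step is a [4+2] cycloaddition of an alpha-oxoketene with an alkyne to a 4H-pyran-4-one. Two bonds form: O8-C9 and C10-C1. C2-C5 gains double-bond character, O8-C2 and C5-C10 drop to single bonds, and C1-C9 drops from a triple to a double bond. The product as drawn holds a six-membered ring with the bromine and the methoxy group on it.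

How high is the saddle point between these two ends? Which kind of energy is being quoted, and where does the count begin? How far does the figure move from one convention to the next? What follows is electronic energy at ωB97M-V/def2-TZVP on geometries from B3LYP-D3(BJ)/def2-SVP in the gas phase wherever nothing else is named, with each barrier counted from the separated molecules. On this footing the calculation finds an 8.0 kcal/mol barrier in electronic energy above the separated molecules at ωB97M-V/def2-TZVP//B3LYP-D3(BJ)/def2-SVP in the gas phase.

Zero-point energy is the vibrational energy that a molecule retains at absolute zero. With this term included, the saddle point stands at an 8.8 kcal/mol barrier in electronic energy with zero-point energy above the separated molecules at ωB97M-V/def2-TZVP//B3LYP-D3(BJ)/def2-SVP in the gas phase. Enthalpy comes next, with an 8.6 kcal/mol barrier in enthalpy above the separated molecules at ωB97M-V/def2-TZVP//B3LYP-D3(BJ)/def2-SVP in the gas phase. The step to free energy brings a 20.1 kcal/mol barrier in free energy (harmonic, 1 atm) above the separated molecules at ωB97M-V/def2-TZVP//B3LYP-D3(BJ)/def2-SVP in the gas phase. Treating the low modes differently yields a 21.2 kcal/mol barrier in free energy (low modes after Grimme, 1 atm) above the separated molecules at ωB97M-V/def2-TZVP//B3LYP-D3(BJ)/def2-SVP in the gas phase. The other standard state gives an 18.2 kcal/mol barrier in free energy (harmonic, 1 M) above the separated molecules at ωB97M-V/def2-TZVP//B3LYP-D3(BJ)/def2-SVP in the gas phase. With the same standard state and the alternative treatment of the low modes, the entry is a 19.3 kcal/mol barrier in free energy (low modes after Grimme, 1 M) above the separated molecules at ωB97M-V/def2-TZVP//B3LYP-D3(BJ)/def2-SVP in the gas phase.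

From where is the barrier counted? The two partners also form a complex, a minimum at the reactant end of the path, and this offers a second zero. For this zero the calculation has an 11.9 kcal/mol barrier in electronic energy above the complex of the two partners at ωB97M-V/def2-TZVP//B3LYP-D3(BJ)/def2-SVP in the gas phase. The same zero yields a 14.3 kcal/mol barrier in free energy (harmonic, 1 M) above the complex of the two partners at ωB97M-V/def2-TZVP//B3LYP-D3(BJ)/def2-SVP in the gas phase. How far apart do the two zeros lie? Counted from the complex of the two partners the barrier in electronic energy at B3LYP-D3(BJ)/def2-SVP in the gas phase is 5.2 kcal/mol higher than counted from the separated molecules. One caution: in a basis of this size each partner borrows the other's basis functions once the two are close, which lowers the complex and the transition state by a few kcal/mol against the separated molecules (basis-set superposition).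

What remains is where the step leads. The step has a reaction energy of -56.4 kcal/mol in electronic energy between the minima at the two ends of the path at B3LYP-D3(BJ)/def2-SVP in the gas phase. The path shows a reaction energy of -54.7 kcal/mol in electronic energy between the minima at the two ends of the path at ωB97M-V/def2-TZVP//B3LYP-D3(BJ)/def2-SVP in the gas phase.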